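The bonds that have to be made and broken can be read off the labelled reaction `C[c:9]1[n:4][n:7](C(F)(F)F)[c:8](=O)[o:2]1>>C[C:9]#[N+:4][N-:7]C(F)(F)F.O=[C:8]=[O:2]`. As drawn, from left to right, this step is a loss of carbon dioxide from a 1,3,4-oxadiazol-2(3H)-one to a nitrile imine. The reactant is a single five-membered ring whose atoms, in sequence, are C9, N4, N7, C8 and O2, and it carries no formal charge. C9 bears a methyl group and is bonded to N4 and to the ring oxygen O2. N7 bears a trifluoromethyl group and is bonded to N4 and to the carbonyl carbon C8. C8 bears an exocyclic oxygen and is bonded to both N7 and O2. Two bonds of this ring have to break: C9-O2 and N7-C8. These two bonds share no atom, and cutting both divides the ring into two fragments, one holding C9, N4 and N7, the other holding C8 and O2. The methyl group stays on C9, the trifluoromethyl group stays on N7, and the exocyclic oxygen stays on C8. No bond forms between atoms that are apart in the reactant. What has to be made lies within two bonds that already exist, C9-N4 and C8-O2. The fragment with three ring atoms is the nitrile imine: C9-N4 is drawn there as a triple bond, N4 bears a positive formal charge, and N7 bears a negative formal charge with the trifluoromethyl group as its one substituent. In the other fragment, carbon dioxide, C8-O2 rises to a double bond, and C8 now bears two double bonds to oxygen. Counted from the reactant at its lowest located minimum; in this class one molecule passes through the saddle point; all at B3LYP-D3(BJ)/def2-SVP, geometries and harmonic frequencies too, as an ideal gas at 298.15 K and 1 atm. From electronic to Gibbs free energy a barrier adds three changes: zero-point energy, thermal enthalpy, and entropy times minus the temperature. The barrier goes from 50.2 kcal/mol in electronic energy to 45.4 kcal/mol in free energy: by -4.8 kcal/mol. One molecule keeps its translation and nearly all its rotation: the entropy term alone comes to -2.2 kcal/mol. Four in five of 83 counted reactions of the class show a correction from -5.7 kcal/mol to -4.2 kcal/mol, median -5.0 kcal/mol; here it lies inside that range. Among these reactions a correction of -5.0 kcal/mol brought the electronic barrier to the one in free energy, within a margin of 0.8 kcal/mol, in at least four cases in five. Here: 45.2 kcal/mol with the median correction, 45.4 kcal/mol by the calculation: 0.2 kcal/mol apart, inside the margin.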